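I have one drawing in front of me: `CC[C:4](=[CH2:7])[CH2:5][S@@:2](C)=[O:8]>>CC[C:4]([CH2:7][O:8][S:2]C)=[CH2:5]`. The step drawn here, read from left to right, is a [2,3]-sigmatropic rearrangement of an allylic sulfoxide or selenoxide (the Mislow-Evans type).

The forecaster thought the step would run as one concerted move, with the allyl unit of C5, C4 and C7 migrating across the sulfur-oxygen unit. I stop and read the drawing for myself. S2 carries O8, a methyl group and C5. C5 is bonded to C4. C4 carries an ethyl group and a double bond to C7. On the right-hand side, O8 links S2 to C7, and C5 is a methylene end. C7-O8 forms. C5-S2 breaks. C4-C5 rises to a double bond. C7-C4 drops to a single bond, and so does S2-O8.

Now the height of the climb, as seen from the structures alone. The forecaster judged that the ethyl group on C4 would do little electronically. It reasoned that the barrier should stay close to that of the unsubstituted parent. The methyl on sulfur was thought to be a spectator. The forecaster reasoned that O8 should be nucleophilic enough to attack C7 as the carbon-sulfur bond lengthens. The forecaster assumed that the step would be close to thermoneutral, with the reactant slightly favoured over the product. The forecaster argued that the barrier should exceed that of sulfonium ylide versions, because the oxygen should be less nucleophilic and the carbon-sulfur bond should be reasonably strong. It expected a further entropic cost from the ordered cyclic geometry.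

Then the shape. The forecaster expected a central transition state, since the step should be nearly thermoneutral and concerted. It expected the breaking carbon-sulfur bond to be stretched well beyond its normal length. It also expected the forming carbon-oxygen bond to be still long, with breaking running slightly ahead of making.

That is the forecast. I open the calculation and go to the saddle point. It has a single imaginary frequency of 274i cm-1. Of the stretching of the two forming and breaking bonds in the imaginary mode, C7-O8 makes up 70%.

I commit to the sulfur side now. The intact carbon-sulfur bond has a C5-S2 distance of 1.87 Å at the reactant end of the path, and the stretched one has a C5-S2 distance of 2.50 Å at the transition state. The forecast of 2.35 Å for C5-S2 was 0.15 Å too short, which counts as a hit.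

I move across the ring to the oxygen side. The finished carbon-oxygen bond comes with a C7-O8 distance of 1.44 Å at the product end of the path, and the saddle point has a C7-O8 distance of 2.11 Å at the transition state. The forecast of 2.05 Å for C7-O8 was 0.06 Å too short, which counts as a hit.

Distances alone leave me short of a measure of progress. I need one. By bond order is meant the Wiberg bond order in the IAO basis, by charge the IAO charge, at B3LYP-D3(BJ)/def2-SVP. The saddle point carries a C7-O8 bond order of 0.34 at the transition state and a C5-S2 bond order of 0.35. The three-carbon unit and the sulfur-oxygen link show a C4-C5 bond order of 1.44, a C7-C4 bond order of 1.46 and an S2-O8 bond order of 1.17. C7-O8 has covered 35% of the way to its product bond order. C5-S2 has covered 58% of the way to its product bond order. On average the two forming and breaking bonds stand at 47% of their change in bond order. The blind forecast that the transition state would be central holds: this is a central transition state.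

What about the sequence of the two bonds? C5-S2 is further along than C7-O8 at the transition state, with a synchronicity of 0.75 at the transition state. The path has a single stage.

I check the two heteroatoms next. Sulfur carries a charge of 1.04 e on S2 at the reactant end of the path and then a charge of 0.67 e on S2 at the transition state. Oxygen carries a charge of -0.87 e on O8 at the reactant end of the path and then a charge of -0.70 e on O8 at the transition state.

The energies remain, and I take them in turn. The level is ωB97M-V/def2-TZVP//B3LYP-D3(BJ)/def2-SVP in the gas phase, the energies are given in free energy (harmonic, 1 atm) and a barrier is counted from the minimum at the reactant end of the path, unless something else is named. For the whole step there is a 1.5 kcal/mol reaction energy in free energy (harmonic, 1 atm) between the minima at the two ends of the path at ωB97M-V/def2-TZVP//B3LYP-D3(BJ)/def2-SVP in the gas phase. The climb to the saddle point comes to a barrier of 27.8 kcal/mol in free energy (harmonic, 1 atm) above the minimum at the reactant end of the path at ωB97M-V/def2-TZVP//B3LYP-D3(BJ)/def2-SVP in the gas phase. The blind forecast of 24.0 kcal/mol for the barrier in free energy (harmonic, 1 atm) above the minimum at the reactant end of the path at ωB97M-V/def2-TZVP//B3LYP-D3(BJ)/def2-SVP in the gas phase was 3.8 kcal/mol too low.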